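How high is the barrier for this step, and how much does the number depend on the level of theory?

Let us begin with the structures, since everything else hangs on them: `c1ccc(-c2ccccc2[C:2]2=[CH:1][C:5](=[O:10])[C:8](=[O:7])[O:4]2)nc1>>c1ccc(-c2ccccc2[C:2]([CH:1]=[C:5]=[O:10])=[O:4])nc1.[C-:8]#[O+:7]`. The five-membered ring on the left holds C2, C1, C5, C8 and O4. C8 carries the carbonyl oxygen O7, and its neighbour C5 carries the carbonyl oxygen O10. O4 links C8 to C2. C2 bears a phenyl ring with a pyridine ring at the ortho position, and C1 carries one hydrogen.

Two bonds break as drawn, O4-C8 and C8-C5. C8 leaves with O7 as `[C-]#[O+]`, and the ring opens to `[O:10]=[C:5]=[CH:1][C:2](=[O:4])c1ccccc1-c1ccccn1`. In that product O4-C2 rises to a double bond, C5-C1 rises to a double bond, and C1-C2 drops to a single bond, while in the departing fragment C8-O7 rises to a triple bond. The step drawn here, read from left to right, is a loss of carbon monoxide from a furan-2,3-dione to an alpha-oxoketene.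

The saddle point and the minima on both sides were optimised at B3LYP-D3(BJ)/def2-SVP, and every other level is a single point on those geometries. Now your question splits in three. How high is the barrier at the geometry's own level? What does each single point give? And what happens to the reaction energy?

One convention comes ahead of the numbers: what follows is electronic energy at B3LYP-D3(BJ)/def2-SVP in the gas phase wherever nothing else is named, with each barrier counted from the reactant at its lowest located minimum. The geometry's own level has a barrier in electronic energy above the reactant at its lowest located minimum at B3LYP-D3(BJ)/def2-SVP in the gas phase that comes to 28.7 kcal/mol. The first single point carries a barrier in electronic energy above the reactant at its lowest located minimum at B3LYP/def2-SVP//B3LYP-D3(BJ)/def2-SVP in the gas phase that comes to 28.8 kcal/mol. The second brings a barrier in electronic energy above the reactant at its lowest located minimum at M06-2X/6-31G(d)//B3LYP-D3(BJ)/def2-SVP in the gas phase that comes to 31.4 kcal/mol. The third, with its own basis set, brings a barrier in electronic energy above the reactant at its lowest located minimum at ωB97X-D/def2-TZVP//B3LYP-D3(BJ)/def2-SVP in the gas phase that comes to 29.9 kcal/mol.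

Now the other end of the path, with the levels in the same sequence. The step starts from the ring and ends at two separate molecules, and for it the calculation has a reaction energy in electronic energy between the separate, relaxed molecules of the two sides at B3LYP-D3(BJ)/def2-SVP in the gas phase that comes to 22.1 kcal/mol. The first single point carries a reaction energy in electronic energy between the separate, relaxed molecules of the two sides at B3LYP/def2-SVP//B3LYP-D3(BJ)/def2-SVP in the gas phase that comes to 20.7 kcal/mol. The second brings a reaction energy in electronic energy between the separate, relaxed molecules of the two sides at M06-2X/6-31G(d)//B3LYP-D3(BJ)/def2-SVP in the gas phase that comes to 20.2 kcal/mol. The third brings a reaction energy in electronic energy between the separate, relaxed molecules of the two sides at ωB97X-D/def2-TZVP//B3LYP-D3(BJ)/def2-SVP in the gas phase that comes to 16.3 kcal/mol.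

What remains is the barrier's shift against the geometry's own level. Start with the dispersion term: at B3LYP-D3(BJ)/def2-SVP, in electronic energy, the D3(BJ) dispersion term moves the barrier, counted from the reactant at its lowest located minimum, by 0.1 kcal/mol, which counts as about the same. The next single point has a shift of its own: in electronic energy in the gas phase, the change from B3LYP-D3(BJ)/def2-SVP to M06-2X/6-31G(d)//B3LYP-D3(BJ)/def2-SVP raises the barrier, counted from the reactant at its lowest located minimum, by 2.7 kcal/mol. And for the remaining single point, in electronic energy in the gas phase, the change from B3LYP-D3(BJ)/def2-SVP to ωB97X-D/def2-TZVP//B3LYP-D3(BJ)/def2-SVP raises the barrier, counted from the reactant at its lowest located minimum, by 1.2 kcal/mol.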